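Look at `C[CH:1](C)[N:3]=[C:4]=O>>C[C:1]1(C)[C:4](=O)[NH:3]1` and start with the bonds: C1-C4 forms, N3-H1 forms and C1-H1 breaks. N3-C4 drops to a single bond.

On the left, C1 carries two methyl groups and H1, and it is bonded to N3 of the isocyanate. On the right, C1 still has its two methyl groups, the former H1 sits on N3, and C4 keeps its oxygen. C1, N3 and C4 make a ring of three atoms. As a bench chemist I read this as a hydrogen leaving carbon for nitrogen, with that same carbon picking up the carbonyl carbon.

At the saddle point the reacting atoms form a ring of four atoms. That saddle point and the minima on both sides were optimised at B3LYP-D3(BJ)/def2-SVP. The numbers at B3LYP/def2-SVP, M06-2X/def2-TZVP and ωB97M-V/def2-TZVP are single points on those geometries.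

I want to ask three plain things of this step. How high is the barrier? How far does that number differ from level to level? And what does the product cost or pay against the isocyanate?

To keep the bookkeeping straight, unless something else is named, an energy here is an electronic energy at B3LYP-D3(BJ)/def2-SVP in the gas phase, and a barrier is counted from the minimum at the reactant end of the path.

A barrier in a paper is always a barrier at some level. I look at the shifts between levels ahead of the barriers themselves. Take the dispersion term on its own: at B3LYP-D3(BJ)/def2-SVP, in electronic energy, the D3(BJ) dispersion term moves the barrier, counted from the minimum at the reactant end of the path, by 0.6 kcal/mol, which counts as about the same. Next, in electronic energy in the gas phase, the change from B3LYP-D3(BJ)/def2-SVP to M06-2X/def2-TZVP//B3LYP-D3(BJ)/def2-SVP lowers the barrier, counted from the minimum at the reactant end of the path, by 2.0 kcal/mol. The remaining level gets the same test: in electronic energy in the gas phase, the change from B3LYP-D3(BJ)/def2-SVP to ωB97M-V/def2-TZVP//B3LYP-D3(BJ)/def2-SVP lowers the barrier, counted from the minimum at the reactant end of the path, by 3.9 kcal/mol.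

Now the heights themselves, level by level: the barrier in electronic energy above the minimum at the reactant end of the path in the gas phase, always with the saddle point and the minima on both sides as optimised at B3LYP-D3(BJ)/def2-SVP, comes to 82.1 kcal/mol at B3LYP-D3(BJ)/def2-SVP, 82.7 kcal/mol at B3LYP/def2-SVP, 80.1 kcal/mol at M06-2X/def2-TZVP and 78.2 kcal/mol at ωB97M-V/def2-TZVP.

That leaves the two ends of the path, the ring product against the isocyanate, taken on the same geometries and in the same order of levels. The calculation has a reaction energy in electronic energy between the minima at the two ends of the path at B3LYP-D3(BJ)/def2-SVP in the gas phase that comes to 34.5 kcal/mol. Beside it stands a reaction energy in electronic energy between the minima at the two ends of the path at B3LYP/def2-SVP//B3LYP-D3(BJ)/def2-SVP in the gas phase that comes to 34.6 kcal/mol. Then comes a reaction energy in electronic energy between the minima at the two ends of the path at M06-2X/def2-TZVP//B3LYP-D3(BJ)/def2-SVP in the gas phase that comes to 32.2 kcal/mol. The last entry is a reaction energy in electronic energy between the minima at the two ends of the path at ωB97M-V/def2-TZVP//B3LYP-D3(BJ)/def2-SVP in the gas phase that comes to 31.7 kcal/mol.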